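`COc1cccc(/[C:8](=[N:7]\C)[N:2]=[N+:4]=[N-:1])c1`

Carbon C8 carries an aryl ring with a methoxy group in the meta position, is doubly bonded to N7, and holds the azide chain through N2. N7 carries a methyl group. The azide runs from N2 through N4 to the terminal nitrogen N1, with a formal plus charge on N4 and a formal minus charge on N1. Across the carbon-nitrogen double bond as drawn, the methyl group stands on the same side as the aryl ring and opposite the azide chain, so N7 has no carbon group on the side of that chain. The reaction as drawn is `COc1cccc(/[C:8](=[N:7]\C)[N:2]=[N+:4]=[N-:1])c1>>COc1cccc(-[c:8]2[n:7](C)[n:1][n:4][n:2]2)c1`. Read along the chain, N7, C8, N2, N4 and N1 make an open row of five atoms, with N7 at one end and N1 at the other. A bond between these two end atoms closes a five-membered ring. The product is that ring, a tetrazole of four nitrogens and one carbon, with the methyl group on N7 and the aryl ring on C8. Reactant and product are isomers: nothing leaves, nothing enters, and no hydrogen moves. N7-N1 is the one bond that forms, and no bond breaks. In the ring, N2 stays bonded to C8 and to N4, and N4 stays bonded to N1, so the three azide nitrogens remain a connected row. C8-N2, a single bond in the reactant as drawn, gains double-bond character, while N7-C8 drops to a single bond. The product is drawn with no formal charges. None of the bonds of the aryl ring, the methoxy group or the methyl group changes.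

Each number in a solvent rests on single points at the gas-phase geometries, in electronic energy at B3LYP-D3(BJ)/def2-SVP, and is set against the gas phase; the barrier is counted from the minimum at the reactant end of the path; up to 0.5 kcal/mol counts as about the same. For the closure of this ring, the calculation finds a barrier of 13.0 kcal/mol in the gas phase. Acetonitrile lowers the barrier by 0.6 kcal/mol in the conductor-like model and lowers it by 1.3 kcal/mol in SMD. Toluene lowers the barrier by 0.3 kcal/mol in the conductor-like model and lowers it by 1.0 kcal/mol in SMD: the first counts as about the same as in the gas phase. Acetonitrile and toluene leave the barrier about where the other does, 0.3 kcal/mol apart, both in the conductor-like model. By charge is meant the IAO charge. The labelled atoms are C8, the imine carbon with the aryl ring; N7, the nitrogen with the methyl group; and the azide nitrogens N2, N4 and N1; at these atoms N7-N1 forms, C8-N2 gains double-bond character, N7-C8 drops to a single bond and N4-N1 also changes its bond order. The labelled atoms bear 0.24 e less charge, whatever its sign, at the transition state than at the reactant end of the path. Take 100 steps computed alike whose labelled atoms bear over 0.10 e less charge, signs aside, at the transition state: acetonitrile in the conductor-like model lowers the barrier in 31 of them, leaves it about the same in 35 and raises it in 34; this step is among the 31 with the lower barrier; in SMD acetonitrile lowers this step's barrier.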